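The bonds to be made and broken come first, and the drawing names them: `C/[N:4]=[CH:5]/[CH:2]=[C:8](/c1ccccc1Cl)[O:6][C:9](C)=O>>C[N:4](/[CH:5]=[CH:2]\[C:8](c1ccccc1Cl)=[O:6])[C:9](C)=O`. N4-C9 forms and O6-C9 breaks, which moves the acyl carbon C9, with its methyl group and its carbonyl oxygen, onto the nitrogen that carries the other methyl group. The chain between those two atoms has to change as well. N4-C5 drops to a single bond, C5-C2 rises to a double bond, C2-C8 drops to a single bond and C8-O6 rises to a double bond, leaving a ketone at C8 beside the chlorophenyl ring. As drawn, from left to right, this step is a 1,5-shift of an acyl group from oxygen to nitrogen.

A careful reader wants three things settled before accepting any barrier for this step. How high is it at the level where the geometry was found? What do other levels give on those very structures? How far does each of those numbers stand from the first? The saddle point and the minima on both sides were optimised at B3LYP-D3(BJ)/def2-SVP, and every other level here is a single point on those geometries. The level is B3LYP-D3(BJ)/def2-SVP in the gas phase and the energies are given in electronic energy, unless something else is named; a barrier is counted from the reactant at its lowest located minimum. The climb from the reactant to the saddle point comes out as an 8.7 kcal/mol barrier in electronic energy above the reactant at its lowest located minimum at B3LYP-D3(BJ)/def2-SVP in the gas phase.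

What becomes of that number when the energy alone is evaluated anew? A first single point gives an 11.2 kcal/mol barrier in electronic energy above the reactant at its lowest located minimum at B3LYP/6-31G(d)//B3LYP-D3(BJ)/def2-SVP in the gas phase. Keeping that basis set and taking another functional, the calculation yields an 11.3 kcal/mol barrier in electronic energy above the reactant at its lowest located minimum at M06-2X/6-31G(d)//B3LYP-D3(BJ)/def2-SVP in the gas phase. The basis set is the next thing to vary. Holding that functional, the calculation on those same geometries brings an 11.8 kcal/mol barrier in electronic energy above the reactant at its lowest located minimum at M06-2X/def2-TZVP//B3LYP-D3(BJ)/def2-SVP in the gas phase. A final level, with a functional and a basis set of its own, brings a 10.6 kcal/mol barrier in electronic energy above the reactant at its lowest located minimum at ωB97X-D/6-311+G(d,p)//B3LYP-D3(BJ)/def2-SVP in the gas phase.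

And the two ends of the step, with the saddle point left aside? The geometry's own level assigns them a reaction energy of -11.3 kcal/mol in electronic energy between the separate, relaxed molecules of the two sides at B3LYP-D3(BJ)/def2-SVP in the gas phase. The first single point gives a reaction energy of -8.5 kcal/mol in electronic energy between the separate, relaxed molecules of the two sides at B3LYP/6-31G(d)//B3LYP-D3(BJ)/def2-SVP in the gas phase. The second brings a reaction energy of -8.5 kcal/mol in electronic energy between the separate, relaxed molecules of the two sides at M06-2X/6-31G(d)//B3LYP-D3(BJ)/def2-SVP in the gas phase. The third brings a reaction energy of -8.5 kcal/mol in electronic energy between the separate, relaxed molecules of the two sides at M06-2X/def2-TZVP//B3LYP-D3(BJ)/def2-SVP in the gas phase. The fourth closes the series with a reaction energy of -11.3 kcal/mol in electronic energy between the separate, relaxed molecules of the two sides at ωB97X-D/6-311+G(d,p)//B3LYP-D3(BJ)/def2-SVP in the gas phase.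

How far does each barrier stand from the one at the geometry's own level? Taking the levels in the same order, in electronic energy in the gas phase, the change from B3LYP-D3(BJ)/def2-SVP to B3LYP/6-31G(d)//B3LYP-D3(BJ)/def2-SVP raises the barrier, counted from the reactant at its lowest located minimum, by 2.5 kcal/mol. For the second single point, in electronic energy in the gas phase, the change from B3LYP-D3(BJ)/def2-SVP to M06-2X/6-31G(d)//B3LYP-D3(BJ)/def2-SVP raises the barrier, counted from the reactant at its lowest located minimum, by 2.6 kcal/mol. For the third, in electronic energy in the gas phase, the change from B3LYP-D3(BJ)/def2-SVP to M06-2X/def2-TZVP//B3LYP-D3(BJ)/def2-SVP raises the barrier, counted from the reactant at its lowest located minimum, by 3.1 kcal/mol. For the fourth, in electronic energy in the gas phase, the change from B3LYP-D3(BJ)/def2-SVP to ωB97X-D/6-311+G(d,p)//B3LYP-D3(BJ)/def2-SVP raises the barrier, counted from the reactant at its lowest located minimum, by 1.9 kcal/mol.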